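I have `C[O:8][C:1][CH2:7]F`: if H7 shifts to the neighbouring carbon, does the E-alkene or the Z-alkene come out of it, and how high is the barrier on each path?

Start with the bonds that have to change. H7-C7 breaks and H7-C1 forms, and in the same step C7-C1 rises to a double bond. Now look at the drawing to see where each atom stands. C1 has two neighbours, O8 and C7. O8 carries the methyl group. C7 carries the fluorine and two hydrogens, and H7 is one of those two. Once H7 has moved across, C1 holds O8 and the former H7, while C7 holds the fluorine and its remaining hydrogen.

Each carbon of the new double bond then bears two different groups, so two alkenes can be drawn. One reaction leads to the E-alkene, `C[O:8][C:1][CH2:7]F>>C[O:8]/[CH:1]=[CH:7]/F`, and the other leads to the Z-alkene, `C[O:8][C:1][CH2:7]F>>C[O:8]/[CH:1]=[CH:7]\F`. In the E-alkene the methoxy group and the fluorine stand on opposite sides of C7-C1, and in the Z-alkene they stand on one side. The atoms in the two products are connected identically. The bonds that change are the same on both paths, and the fork lies in the name of the product.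

That leaves three questions to carry with you. Where on the path does each transition state stand? What differs between the two transition states? How high is each barrier?

Here is how we count: barriers are counted from the reactant at its lowest located minimum; unless something else is named they are given in electronic energy, in the gas phase, at ωB97M-V/def2-TZVP//B3LYP-D3(BJ)/def2-SVP. For the atoms and bonds, the charges are IAO charges and the bond orders are of Wiberg's kind, in the IAO basis, at B3LYP-D3(BJ)/def2-SVP.

Take the two saddle points in turn. On their place along the path, the transition state is central in both paths. Set the two structures beside each other, and the two paths are about the same in the mean share of their change in bond order that the two forming and breaking bonds have made, the charge on H7, the charge on C1 and the synchronicity, all at the transition state. Next look at the two alkenes as products: the reaction energy in electronic energy between the separate, relaxed molecules of the two sides at ωB97M-V/def2-TZVP//B3LYP-D3(BJ)/def2-SVP in the gas phase on the E-alkene path, -43.0 kcal/mol, and that on the Z-alkene path, -42.9 kcal/mol, are about the same.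

Where, then, do the paths part? Look at C7, the carbon that gives up H7 and keeps the fluorine. The charge on C7 at the Z-alkene transition state, 0.05 e, is more negative than that at the E-alkene transition state, 0.11 e.

Now for the heights. From the E-alkene path to the Z-alkene path the barrier in electronic energy above the reactant at its lowest located minimum at ωB97M-V/def2-TZVP//B3LYP-D3(BJ)/def2-SVP in the gas phase goes down by 6.0 kcal/mol, from 25.4 kcal/mol to 19.4 kcal/mol. As for the alkene in your question, the Z-alkene path is favoured over the E-alkene path, of the paths computed. A second pair of barriers comes from the method that produced the geometries: the barrier in electronic energy above the reactant at its lowest located minimum at B3LYP-D3(BJ)/def2-SVP in the gas phase on the E-alkene path, 25.6 kcal/mol, is higher than that on the Z-alkene path, 18.3 kcal/mol.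

Does the charge on C7 go along with the barrier here?

In this pair the lower barrier in electronic energy above the reactant at its lowest located minimum at ωB97M-V/def2-TZVP//B3LYP-D3(BJ)/def2-SVP in the gas phase goes with the less positive charge on C7 at the transition state.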